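Look at the ring on the left of `COC(=O)[C:7]1=[C:8](c2ccco2)[CH2:4][O:1][C:6](=O)[CH2:2]1>>COC(=O)[C:7]([C:8](c1ccco1)=[CH2:4])=[CH2:2].O=[C:6]=[O:1]`. It has six atoms: C7, C8, C4, O1, C6 and C2. An ester group sits on C7 and a furan ring on C8, and these two carbons share the ring double bond. C4 is a methylene group joined to the ring oxygen O1. C6 is a carbonyl carbon between O1 and the second methylene group, C2.

What does the drawing ask of these atoms? C2-C6 and C4-O1 break. C7-C8 drops to a single bond, while C2-C7 and C8-C4 rise to double bonds. O1-C6 rises to a double bond as well. Carbon dioxide leaves with O1 and C6, and the other ring carbons stay behind in a diene that carries the ester group and the furan ring.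

The step drawn here, read from left to right, is a retro-hetero-Diels-Alder loss of carbon dioxide from a 3,6-dihydro-2-pyranone to a diene.

How hard should this be? The forecaster mistakenly reasoned that the furan ring on C8 should delocalize the radical or cationic character developing at C4, though such character spreads to C7 and not into a group on C8, the middle carbon of the allyl unit. It expected the ester group on C7 to stabilise the new unsaturation at C2. Both new double bonds should be born into conjugation, and that should ease the step. The forecaster still thought the breaking of two sigma bonds would be the main cost.

Where should the step end? The forecaster argued that two sigma bonds would be traded for new pi bonds. It reasoned that the stability of carbon dioxide would compensate for the lost ester sigma bonds. It expected the electronic energy to come out close to thermoneutral and slightly downhill.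

How high is the climb? For the numbers that follow, unless something else is named, an energy here is an electronic energy at ωB97M-V/def2-TZVP on geometries from B3LYP-D3(BJ)/def2-SVP in the gas phase, and a barrier is counted from the reactant at its lowest located minimum. The ring must pass a barrier in electronic energy above the reactant at its lowest located minimum at ωB97M-V/def2-TZVP//B3LYP-D3(BJ)/def2-SVP in the gas phase that comes to 49.3 kcal/mol. The blind forecast of 40.0 kcal/mol for the barrier in electronic energy above the reactant at its lowest located minimum at ωB97M-V/def2-TZVP//B3LYP-D3(BJ)/def2-SVP in the gas phase came out 9.3 kcal/mol too low.

What becomes of that figure as the kind of energy changes? Zero-point energy brings a barrier in electronic energy with zero-point energy above the reactant at its lowest located minimum at ωB97M-V/def2-TZVP//B3LYP-D3(BJ)/def2-SVP in the gas phase that comes to 46.1 kcal/mol. Enthalpy brings a barrier in enthalpy above the reactant at its lowest located minimum at ωB97M-V/def2-TZVP//B3LYP-D3(BJ)/def2-SVP in the gas phase that comes to 46.5 kcal/mol. With free energy comes a barrier in free energy (harmonic, 1 atm) above the reactant at its lowest located minimum at ωB97M-V/def2-TZVP//B3LYP-D3(BJ)/def2-SVP in the gas phase that comes to 45.7 kcal/mol. Grimme's treatment of the low modes gives a barrier in free energy (low modes after Grimme, 1 atm) above the reactant at its lowest located minimum at ωB97M-V/def2-TZVP//B3LYP-D3(BJ)/def2-SVP in the gas phase that comes to 45.9 kcal/mol.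

The standard state of a free energy for a dissolved species is the reference concentration at which that species is counted. On the molar standard state, the harmonic treatment gives a barrier in free energy (harmonic, 1 M) above the reactant at its lowest located minimum at ωB97M-V/def2-TZVP//B3LYP-D3(BJ)/def2-SVP in the gas phase that comes to 45.7 kcal/mol. The low-mode treatment on that standard state gives a barrier in free energy (low modes after Grimme, 1 M) above the reactant at its lowest located minimum at ωB97M-V/def2-TZVP//B3LYP-D3(BJ)/def2-SVP in the gas phase that comes to 45.9 kcal/mol.

From where is the climb counted? The path's own end offers a second zero, which gives a barrier in electronic energy above the minimum at the reactant end of the path at ωB97M-V/def2-TZVP//B3LYP-D3(BJ)/def2-SVP in the gas phase that comes to 47.0 kcal/mol.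

Where does the step lead? The path's two ends show a -4.5 kcal/mol reaction energy in electronic energy between the minima at the two ends of the path at B3LYP-D3(BJ)/def2-SVP in the gas phase. The step has a -4.0 kcal/mol reaction energy in electronic energy between the minima at the two ends of the path at ωB97M-V/def2-TZVP//B3LYP-D3(BJ)/def2-SVP in the gas phase. The calculation gives a 2.1 kcal/mol reaction energy in electronic energy between the separate, relaxed molecules of the two sides at ωB97M-V/def2-TZVP//B3LYP-D3(BJ)/def2-SVP in the gas phase. The blind forecast of -4.0 kcal/mol for the reaction energy in electronic energy between the separate, relaxed molecules of the two sides at ωB97M-V/def2-TZVP//B3LYP-D3(BJ)/def2-SVP in the gas phase came out 6.1 kcal/mol too low.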